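In the reactant `[H]/N=[C:5](/[N:2]=[C:9]=O)[CH2:4]O`, C5 bears an imino group, the hydroxymethyl carbon C4 and N2. N2 carries the isocyanate group, with C9 as its central carbon, and C4 carries a hydroxyl group. Two channels are drawn from this one structure, and both break C4-C5. In both, C5-N2 rises to a double bond, and in each product C5 bears two double bonds to nitrogen.

Channel 2 is drawn as `[H]/N=[C:5](/[N:2]=[C:9]=O)[CH2:4]O>>N=[C:5]=[N:2][C:9](=O)[CH2:4]O`. Here C4-C9 forms and N2-C9 drops to a single bond, so the hydroxymethyl group is bonded to C9 in the product, and the product side is one molecule. The reacting atoms form a ring of four atoms at the transition state of this channel. Channel 1 is drawn as `[H]/N=[C:5](/[N:2]=[C:9]=[O:8])[CH2:4]O>>[O+:8]#[C-:9].N=[C:5]=[N:2][CH2:4]O`. Here C4-N2 forms, N2-C9 breaks and C9-O8 rises to a triple bond, and the product side holds two molecules, carbon monoxide and `N=[C:5]=[N:2][CH2:4]O`. The hydroxymethyl group is bonded to N2 in that second molecule.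

The forecaster reasoned that C9 would readily accept the migrating carbon in channel 2. It thought that the cumulated system at C9 would become an acyl group. The forecaster argued that channel 1 would have to break a nitrogen-carbon double bond, and it judged that this would be intrinsically costly. It pictured nitrene-like character at N2 at the transition state. It expected that loss of carbon monoxide would be demanding. The forecaster expected that channel 2 would have the lower barrier, and it guessed a size for the gap.

The level is B3LYP-D3/TZVP in the gas phase and the energies are given in electronic energy, unless something else is named; a barrier is counted from the reactant as the data set optimised it on its own. The energies are the RGD1 data set's own, at B3LYP-D3/TZVP; the set assigned each saddle point to its reaction with a trained classifier and reports no path followed from any of them at a DFT level; bond orders and charges are ours, at B3LYP-D3(BJ)/def2-SVP on the data set's geometries. The blind forecast that channel 2 would have the lower barrier holds: the barrier in electronic energy at B3LYP-D3/TZVP in the gas phase (above the reactant as the data set optimised it on its own) on channel 2, 74.3 kcal/mol, is lower than that on channel 1, 85.2 kcal/mol. The blind forecast of 10.0 kcal/mol for the gap by which channel 2 would lie below the other, both barriers taken in electronic energy at B3LYP-D3/TZVP in the gas phase (above the reactant as the data set optimised it on its own), came out 0.9 kcal/mol too small, which counts as a hit.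

On the barriers as a pair: channel 2 has the lower barrier of the two channels told here, and the barrier in electronic energy at B3LYP-D3/TZVP in the gas phase (above the reactant as the data set optimised it on its own) of channel 2 lies 10.9 kcal/mol below that of channel 1. The two product sides differ as well: the reaction energy in electronic energy at B3LYP-D3/TZVP in the gas phase (between the molecules of the two sides, each as the data set optimised it on its own) on channel 1, 21.3 kcal/mol, is higher than that on channel 2, 9.1 kcal/mol.

Now the saddle points themselves, where by bond order is meant the Wiberg bond order in the IAO basis, by charge the IAO charge, at B3LYP-D3(BJ)/def2-SVP on the data set's geometries. Placed on the scale between the two sides, the transition state is central in both channels. Channel 2 has two bonds at C4 to look at: C4-C5 stands at 69% of its change in bond order at the transition state of channel 2, and C4-C9 stands at 36% of its change in bond order. Compared directly, at the transition state of channel 2, C4-C9 is less advanced than C4-C5. Channel 1 has three bonds to look at: N2-C9 stands at 74% of its change in bond order at the transition state of channel 1, C4-C5 stands at 46% of its change in bond order, and C4-N2 stands at 24% of its change in bond order. Taken pair by pair, at the transition state of channel 1, C4-C5 is less advanced than N2-C9, and at the transition state of channel 1, C4-N2 is less advanced than C4-C5.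

The three carbons C4, C5 and C9 take part in both channels, and their charges can be read side by side. Channel 2 shows C4 with a charge of -0.20 e at the transition state of channel 2, C5 with a charge of 0.35 e and C9 with a charge of 0.50 e. Channel 1 shows C4 with a charge of 0.00 e at the transition state of channel 1, C5 with a charge of 0.29 e and C9 with a charge of 0.25 e.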